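Student: If I see only the two structures, how high a barrier and what kind of transition state come out for this carbon shift?

Let us take the forecaster's first thought. The forecaster pictured the amidine carbon bridging its old and its new carbon partner, so that a four-membered ring would appear at the saddle point. It reasoned that both the breaking and the forming bond should be stretched and partial there.

Here is what the drawings themselves say. The reactant is `[H]/N=[C:8](\N)[C@@H:6](N)[C:9](C)=[C:7]=N` and the product is `[H]/N=[C:8](N)/[C:7](=N\[H])[C:9](C)=[CH:6]N`. In the reactant C8, the amidine carbon, is bonded to C6, which bears an amino group and one hydrogen. C6 is bonded to C9, which bears the methyl group, and C9 is doubly bonded to C7, which is in turn doubly bonded to a nitrogen. Between the two drawings C8-C6 breaks and C7-C8 forms. C7-C9 drops to a single bond, and C9-C6 rises to a double bond. The reacting atoms C6, C9, C7 and C8 form a ring of four atoms at the transition state.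

Now the reasoning toward the guesses. The forecaster thought that the cumulated carbon should accept the migrating carbon readily, and that its nitrogen could take up negative charge. It reasoned that the amino group on the carbon being left would support positive character there, so that the barrier should come out below that of an unassisted carbon shift. The forecaster argued that a four-centre arrangement with a bridging carbon would nonetheless cost energy, so that the barrier should not vanish. On the position, the forecaster judged that the product should be the more stable side, which would pull the transition state toward the reactant. It reasoned that the old bond would have to be nearly broken before the new one could form, so it expected a central transition state. It expected the breaking bond to be somewhat longer than the forming one.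

Now the geometry from the calculation. The saddle point shows lengths of 2.21 Å for C8-C6 and 1.91 Å for C7-C8 at the transition state. To speak of how much bonding is present we need a convention: by bond order is meant the Wiberg bond order in the IAO basis, by charge the IAO charge, at B3LYP-D3(BJ)/def2-SVP on the data set's geometries. The calculation gives C8-C6 with a bond order of 0.29 at the transition state and C7-C8 with a bond order of 0.49. The two framework bonds appear as C7-C9 with a bond order of 1.58 and C9-C6 with a bond order of 1.04. On the shares of change: C8-C6 has made 69% of its change in bond order, and C7-C8 has made 51% of its change in bond order. On average the two forming and breaking bonds stand at 60% of their change in bond order.

Next the energies, and a word on how they are counted: unless something else is named, an energy here is an electronic energy at B3LYP-D3/TZVP in the gas phase, and a barrier is counted from the reactant as the data set optimised it on its own. The RGD1 data set reports no path followed from this saddle point at a DFT level; it assigned the saddle point to this reaction with a trained classifier; the energies, at B3LYP-D3/TZVP, are the set's own, and the bond orders and charges are ours, at B3LYP-D3(BJ)/def2-SVP on the set's geometries. The data set lists this step in the opposite direction: the side told here as the reactant is the one that it lists as the product, and the barrier told here is counted from the data set's own energies of the saddle point and of that side. For the climb the calculation gives a barrier of 64.3 kcal/mol in electronic energy at B3LYP-D3/TZVP in the gas phase (above the reactant as the data set optimised it on its own). Between the two sides it gives a reaction energy of -15.5 kcal/mol in electronic energy at B3LYP-D3/TZVP in the gas phase (between the molecules of the two sides, each as the data set optimised it on its own). For the way back it gives a reverse barrier in electronic energy at B3LYP-D3/TZVP in the gas phase (above the product as the data set optimised it on its own) that comes to 79.8 kcal/mol.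

That leaves the verdicts, item by item. On the breaking bond: the blind forecast of 2.10 Å for C8-C6 at the transition state was 0.11 Å too short, which counts as a hit. On the forming bond: the forecast of 2.05 Å for C7-C8 was 0.14 Å too long, which counts as a hit. On the position of the transition state: the blind forecast that the transition state would be central does not hold: the transition state is late. On the barrier: the blind forecast of 33.0 kcal/mol for the barrier in electronic energy at B3LYP-D3/TZVP in the gas phase (above the reactant as the data set optimised it on its own) was 31.3 kcal/mol too low.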